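We start from what stands on the board: an amidine carbon carrying an amino group and a hydroxymethyl group, its imine nitrogen tied to a carbon that bears a hydroxyl and a methyl group.

`N/[C:8](=[N:9]/[CH:6](O)[CH3:7])[CH2:1]O>>N[C:8](/[N:9]=[CH:6]/O)=[CH:1]\O.[CH4:7]`

Read across the arrow, C7-H1 forms, while C1-H1 breaks and C6-C7 breaks, and methane leaves the chain. For the far side of that arrow, where the path ends, the product molecules lie side by side in one complex.

In e, and in the order reactant end of the path, transition state, product end, the named atoms bear these IAO charges, at B3LYP-D3(BJ)/def2-SVP: H1 0.13, 0.15, 0.14; C1 -0.07, -0.10, -0.09; C8 0.25, 0.26, 0.18; N9 -0.40, -0.39, -0.34; C6 0.21, 0.24, 0.24; C7 -0.40, -0.61, -0.54. C7 is the methyl carbon, attached in the drawing to the hydroxyl-bearing carbon C6, and among the named atoms C7 has become more negative by 0.21 e on the way to the transition state, more than any other. Taken together, the named atoms bear more charge, whatever its sign, at the transition state than at either end of the path.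

Again reactant end, transition state, product end of the path: the Wiberg orders (IAO basis, at B3LYP-D3(BJ)/def2-SVP) of the bonds that change: C7-H1 0.00, 0.37, 0.97; C1-H1 0.94, 0.55, 0.00; C6-C7 0.99, 0.31, 0.00; C1-C8 0.95, 1.18, 1.64; C8-N9 1.73, 1.35, 1.08; C6-N9 1.02, 1.44, 1.77. The methyl group is held by C6-C7 on the left of the arrow and meets the hydrogen of the hydroxymethyl group through C7-H1 on the right; among the bonds that form or break the one furthest along at the transition state is C6-C7, which breaks, at 68% of its change in bond order; the one least far along is C7-H1, which forms, at 38%. The synchronicity at the transition state is 0.81: it is counted only over the bonds that form or break (C7-H1, C1-H1 and C6-C7), not over those that only change their order, and 1 would mean that all of them have gone through the same share of their change in bond order. The methyl carbon is an atom at which two of the changing bonds end, the bond to its old neighbour C6 and the bond to the incoming hydrogen H1. The Wiberg orders of an atom's own changing bonds, summed at the reactant end of the path, then at the transition state, then at the product end: C7 (C7-H1 and C6-C7): 0.99, 0.68, 0.97, with its lowest value at the transition state.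

At the transition state the reacting atoms close a ring of six, from the hydroxymethyl carbon through the amidine carbon and the imine nitrogen round to the methyl carbon and the hydrogen in transit. For the passage of the methyl group through that ring we get from the calculation a barrier of 69.8 kcal/mol in electronic energy above the minimum at the reactant end of the path at ωB97M-V/def2-TZVP//B3LYP-D3(BJ)/def2-SVP in the gas phase.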